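In `CC(=O)OC[C:6]#[N+:7][CH-:2]/[CH:5]=[CH:4]/C>>CC(=O)OC[C:6]1=[N:7][CH:2]=[CH:5][C@@H:4]1C` the bond to be made is C6-C4, and no bond is drawn as breaking. The step drawn here, read from left to right, is a 1,5-electrocyclisation of a C-vinyl nitrile ylide. The reactant is an open chain. C6 carries a methylene group bearing the acetate ester and is triply bonded to N7, which has the formal positive charge. N7 is joined to C2, a carbon with one hydrogen and the formal negative charge. C2 is singly bonded to C5, and C5 is double-bonded to C4, the double bond being drawn trans; C4 carries the methyl group. The two ends of this chain, C6 and C4, are the atoms that meet. As the new C6-C4 bond closes, C2-C5 rises to a double bond and C5-C4 drops to a single bond. The neutral product has a five-membered ring of C6, N7, C2, C5 and C4, in which a double bond joins C6 to N7, and C4 is a stereocentre bearing the methyl group and one hydrogen. The geometries come from B3LYP-D3(BJ)/def2-SVP; the barriers, electronic energies in the gas phase, count from the reactant at its lowest located minimum. This step's barrier reads 13.1 kcal/mol at B3LYP-D3(BJ)/def2-SVP and 10.8 kcal/mol at ωB97M-V/def2-TZVP, a move by -2.3 kcal/mol. The class's own record, 145 steps computed alike: a median move of -2.7 kcal/mol, eight of ten from -3.6 kcal/mol to -2.0 kcal/mol: this step lies inside that span. On a next step computed alike the B3LYP-D3(BJ)/def2-SVP barrier and the class's median together estimate the barrier that ωB97M-V/def2-TZVP would give, allowance 0.9 kcal/mol: no fewer than eight of ten counted steps lay within the allowance. With no median added, this step's two barriers, 13.1 kcal/mol and 10.8 kcal/mol, are 2.3 kcal/mol apart; the class's median added gives a sum of 10.4 kcal/mol, 0.4 kcal/mol away: within the allowance. This step does not belong to the 145 steps counted.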